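Question: how high is the barrier of the step below, and what does that figure mean once its kind of energy is named?

In `Br/[CH:2]=[CH:3]/[CH:4]=[CH2:1].CC(=O)OC[CH:7]=[O:5]>>CC(=O)OC[C@H:7]1[CH2:1][CH:4]=[CH:3][C@@H:2](Br)[O:5]1`, a bromine atom sits on C2, at one end of the carbon chain C2, C3, C4, C1, while C1 at the other end is a bare methylene end with no substituent. In the second molecule, C7 is an aldehyde carbon, double-bonded to O5 and carrying the acetoxymethyl group. As drawn, from left to right, this step is a hetero-Diels-Alder reaction of a diene with a heterodienophile.

The drawn structures tell which bonds change. C1-C7 forms, and C2-O5 forms. C4-C3 rises to a double bond, C1-C4 drops to a single bond, C3-C2 drops to a single bond, and C7-O5 drops to a single bond. C7, C1, C4, C3, C2 and O5 are thus joined in a new six-membered ring, which carries bromine on C2 and the acetoxymethyl group on C7. In the calculation, the saddle point is endo, with the acetoxymethyl group as the reference group.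

Two questions are open. How high does the saddle point stand above the separated molecules, and how does that figure vary with the kind of energy quoted?

To begin with the convention, here the level is ωB97M-V/def2-TZVP//B3LYP-D3(BJ)/def2-SVP in the gas phase, energies are told in electronic energy and a barrier is measured from the separated molecules, save where something else is named. The calculation finds a 22.7 kcal/mol barrier in electronic energy above the separated molecules at ωB97M-V/def2-TZVP//B3LYP-D3(BJ)/def2-SVP in the gas phase.

What comes of this figure once the vibrations enter through their zero-point energy? The step then has a 24.9 kcal/mol barrier in electronic energy with zero-point energy above the separated molecules at ωB97M-V/def2-TZVP//B3LYP-D3(BJ)/def2-SVP in the gas phase. At the geometry level, the barrier, counted from the separated molecules, rises by 2.2 kcal/mol when electronic energy with zero-point energy takes the place of electronic energy at B3LYP-D3(BJ)/def2-SVP in the gas phase.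

What does the next kind of energy give? In enthalpy, the step has a 23.9 kcal/mol barrier in enthalpy above the separated molecules at ωB97M-V/def2-TZVP//B3LYP-D3(BJ)/def2-SVP in the gas phase.

The free energy of activation is the free energy of the transition state minus that of the reactants, each taken in its standard state.

With all modes treated as harmonic, the step has a 38.0 kcal/mol barrier in free energy (harmonic, 1 atm) above the separated molecules at ωB97M-V/def2-TZVP//B3LYP-D3(BJ)/def2-SVP in the gas phase. At the geometry level, the barrier, counted from the separated molecules, rises by 15.3 kcal/mol when free energy (harmonic, 1 atm) takes the place of electronic energy at B3LYP-D3(BJ)/def2-SVP in the gas phase.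

How do the low modes enter? Treated after Grimme, they give a 39.1 kcal/mol barrier in free energy (low modes after Grimme, 1 atm) above the separated molecules at ωB97M-V/def2-TZVP//B3LYP-D3(BJ)/def2-SVP in the gas phase.

One choice remains, the standard state. The harmonic treatment then gives a 36.1 kcal/mol barrier in free energy (harmonic, 1 M) above the separated molecules at ωB97M-V/def2-TZVP//B3LYP-D3(BJ)/def2-SVP in the gas phase. The Grimme treatment gives a 37.2 kcal/mol barrier in free energy (low modes after Grimme, 1 M) above the separated molecules at ωB97M-V/def2-TZVP//B3LYP-D3(BJ)/def2-SVP in the gas phase.

Where does the step lead? It ends at the ring `CC(=O)OC[C@H]1CC=C[C@@H](Br)O1`.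

The calculation gives a reaction energy that comes to -29.8 kcal/mol in electronic energy between the minima at the two ends of the path at B3LYP-D3(BJ)/def2-SVP in the gas phase.

It also gives a reaction energy that comes to -30.3 kcal/mol in electronic energy between the minima at the two ends of the path at ωB97M-V/def2-TZVP//B3LYP-D3(BJ)/def2-SVP in the gas phase.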